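Which groups sit on or next to the reacting atoms of `C[SiH:3](C)[CH2:5]/[CH:2]=[CH:9]/OC(F)(F)F>>C[SiH:3](C)[C@H:9](OC(F)(F)F)[CH:2]=[CH2:5]`? The step drawn here, read from left to right, is a 1,3-silyl shift of an allylsilane.

The silicon atom Si3 carries two methyl groups and one hydrogen, and its fourth bond goes to the methylene carbon C5. C5 bears two hydrogens and is joined to C2 by a single bond. C2 bears one hydrogen and a double bond to C9. C9 bears one hydrogen and the oxygen of a trifluoromethoxy group. The double bond is drawn trans: C5 on C2 and the oxygen on C9 stand on opposite sides of it.

How far apart are the atoms that become bonded? In the reactant, Si3 and C9 share no bond. The path between them along the drawn skeleton runs from Si3 through C5 and C2 to C9, three bonds in all.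

Which bonds change? Si3-C5 breaks and Si3-C9 forms in the same step. C2-C9 drops to a single bond, and C5-C2 rises to a double bond. Silicon thus passes from one end of the three-carbon chain to the other.

What is new in the product? C9 now bears Si3, the oxygen, one hydrogen and C2. These are four different substituents, so C9 is a stereocentre, drawn here as one enantiomer. C2 and C5 now form a vinyl group with C5 as its methylene end.

Counted from the reactant at its lowest located minimum: electronic energies, gas phase, geometries from B3LYP-D3(BJ)/def2-SVP throughout.

The barrier of this step: 53.9 kcal/mol at B3LYP-D3(BJ)/def2-SVP; 52.6 kcal/mol at B3LYP-D3(BJ)/def2-TZVP; the move, -1.3 kcal/mol.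

Its class, 138 steps computed alike, has a median of -1.3 kcal/mol for that change, with eight of ten from -1.6 kcal/mol to -0.9 kcal/mol: this step lies inside that span.

What to allow for on a next step of this class computed alike: 0.4 kcal/mol around the barrier at B3LYP-D3(BJ)/def2-SVP with the class's median added, as in eight of ten or more of these steps.

On this step itself 53.9 kcal/mol with the median added gives 52.6 kcal/mol, 0.0 kcal/mol from the 52.6 kcal/mol at B3LYP-D3(BJ)/def2-TZVP: within that allowance; taken as it is, the barrier at B3LYP-D3(BJ)/def2-SVP misses that at B3LYP-D3(BJ)/def2-TZVP by 1.3 kcal/mol; this step is itself among the 138 steps counted.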